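`C[C@@H:5]1[CH:6]=[C:9](Cl)[CH2:3][S:1]1(=O)=O>>C/[CH:5]=[CH:6]/[C:9](Cl)=[CH2:3].O=[S:1]=O`

`CC(=O)[C:9]1=[CH:6][C@H:5](C)[S:1](=O)(=O)[CH2:3]1>>CC(=O)[C:9](/[CH:6]=[CH:5]/C)=[CH2:3].O=[S:1]=O`

The pair shown is made of two reactions of a single class: from left to right as drawn, a cheletropic loss of sulfur dioxide from a 3-sulfolene to a diene each time.

The chloro member and the acetyl member share one outline. The left-hand side holds one molecule, a five-membered ring of four carbon atoms and one sulfur atom that carries two oxygen atoms; the right-hand side holds two molecules, an open-chain diene and sulfur dioxide. In both members C5-S1 and C3-S1 are lost, and S1 with its two oxygen atoms stands apart as the sulfur dioxide. C6-C9 drops to a single bond, C5-C6 rises to a double bond, and C9-C3 rises to a double bond. One group differs between the two members, the group on C9: a chlorine atom in the chloro member and, in the acetyl member, an acetyl group bonded through its carbonyl carbon. On the left-hand side this group sits on a ring carbon that is itself one of the atoms whose bonds change, next to C3 and C6; C9 has no bond to S1. On the right-hand side the group sits on the same atom, C9, now an inner carbon of the diene, flanked by the methylene carbon C3 and by C6.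

The reaction energies compared are electronic ones, for the gas phase; the structures of reactants and products were optimised once, at B3LYP-D3(BJ)/def2-SVP, and both levels use them; two reaction energies within 1.0 kcal/mol of each other are too close to call; otherwise the more negative one is named as the lower; for both members the reaction energy is taken between the separate, relaxed molecules of the two sides, right-hand side less left-hand side.

At M06-2X/def2-TZVP the reaction energy of the chloro member is 14.2 kcal/mol and that of the acetyl member 19.4 kcal/mol: a difference of 5.2 kcal/mol, and the chloro member lies lower.

The chloro member's reaction energy at ωB97M-V/def2-TZVP amounts to 14.9 kcal/mol, the acetyl member's to 20.2 kcal/mol: a difference of 5.3 kcal/mol, and the chloro member lies lower.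

On paper, the acetyl member's reaction forwards and the chloro member's backwards add up to an exchange, whose energy is the acetyl member's reaction energy less the chloro member's.

On going from M06-2X/def2-TZVP to ωB97M-V/def2-TZVP the reaction energy of the chloro member shifts by +0.7 kcal/mol, the one of the acetyl member by +0.8 kcal/mol; the difference reads +5.2 kcal/mol at M06-2X/def2-TZVP and +5.3 kcal/mol at ωB97M-V/def2-TZVP and so changes by 0.1 kcal/mol.

From 293 reactions of this class 397 pairs were formed and counted: the median shift of a reaction energy is 0.9 kcal/mol in size, the median change of a difference 0.2 kcal/mol; eight in ten differences change by 0.5 kcal/mol or less; 300 pairs can be ranked at M06-2X/def2-TZVP, and at ωB97M-V/def2-TZVP the ranking is unchanged in 285, reversed in none and lost, as too close, in 15; this pair is part of that count.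

Given a further pair from this class, estimate the difference at ωB97M-V/def2-TZVP by the one at M06-2X/def2-TZVP; eight times out of ten the two lie within 0.5 kcal/mol; of the 300 ranked pairs the ranking survives in 285; the 0.2 kcal/mol of a difference compares with 0.9 kcal/mol for a reaction energy on its own: at least double; agreement between the two settings is counted; the accuracy of either level is a separate matter.

In this pair the difference changes by 0.1 kcal/mol, within the rule's 0.5 kcal/mol; the chloro member stays the lower member, at M06-2X/def2-TZVP and at ωB97M-V/def2-TZVP.

How often such an estimate holds was counted on some computed cases of the class; for further cases it may hold less often.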